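What has to happen to the bonds when `CCC[c:9]1[n:7][s:5][c:2](=O)[o:3]1>>CCC[C:9]#[N+:7][S-:5].O=[C:2]=[O:3]` is read from left to right?

Two bonds have to break, C9-O3 and S5-C2, and no bond forms between atoms that were apart. As drawn, from left to right, this step is a loss of carbon dioxide from a 1,3,4-oxathiazol-2-one to a nitrile sulfide. On the left stands one molecule, `CCC[c:9]1[n:7][s:5][c:2](=O)[o:3]1`, a five-membered ring of C9, N7, S5, C2 and O3. C9 carries a propyl chain, and C2 carries the carbonyl oxygen. On the right stand two molecules. One is the nitrile sulfide `CCC[C:9]#[N+:7][S-:5]`, an open chain in which C9-N7 is drawn as a triple bond, N7 bears a formal positive charge and S5 bears a formal negative charge. The other is carbon dioxide, `O=[C:2]=[O:3]`, in which C2-O3 rises to a double bond and C2 bears two double bonds.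

Reaction energies are differences between the separate, relaxed molecules of the two sides; both levels are run on one set of geometries, from B3LYP-D3(BJ)/def2-SVP; electronic energies in the gas phase are used throughout. This step's reaction energy is 15.3 kcal/mol at B3LYP-D3(BJ)/def2-SVP and 21.4 kcal/mol at ωB97M-V/def2-TZVP: a shift of +6.1 kcal/mol. Within the class, over 261 counted steps, the shift has a median of +7.5 kcal/mol, eight of ten from +6.1 kcal/mol to +9.0 kcal/mol; this step is among those counted and lies at the lower end of that span. With a further step of this class in hand, the class's rule gives its reaction energy at ωB97M-V/def2-TZVP as the one at B3LYP-D3(BJ)/def2-SVP plus 7.5 kcal/mol, give or take 1.5 kcal/mol (how far the span above reaches from its median); the margin tells how well the one level can stand in for the other in this class, not how accurate either is. This step by the rule: 15.3 kcal/mol plus 7.5 kcal/mol comes to 22.8 kcal/mol; at ωB97M-V/def2-TZVP the calculation gives 21.4 kcal/mol; the difference, 1.4 kcal/mol, is inside the margin.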